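In `COC(=O)[N-:2]/[N+:9](C)=[N:4]/C.C[C:8]#[C:5]C(F)F>>COC(=O)[N:2]1[N:9](C)[N:4](C)[C:5](C(F)F)=[C:8]1C` the left-hand partner is a chain of three nitrogens, N2, N9 and N4. A methoxycarbonyl group sits on N2, and a methyl group sits on each of N9 and N4. N2 has a formal negative charge and N9 a formal positive charge. In the other partner, a methyl group stands on C8 and a difluoromethyl group on C5.

What has to change? N4-C5 forms and N2-C8 forms, so the chain and the two alkyne carbons close a five-membered ring. N4-N9 drops to a single bond. C5-C8 is drawn triple on the left and double on the right. In the ring as drawn, the methyl group on C8 stands next to the methoxycarbonyl group on N2, and the difluoromethyl group on C5 stands next to the methyl group on N4.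

As drawn, from left to right, this step is a 1,3-dipolar cycloaddition of an azimine to an alkyne.

The saddle point and the minima on both sides were optimised at B3LYP-D3(BJ)/def2-SVP, and every other level here is a single point on those geometries. Two things are open: how high is the barrier at each level, and how far does each single point lie from the geometry's own level?

Unless something else is named, an energy here is an electronic energy at B3LYP-D3(BJ)/def2-SVP in the gas phase, and a barrier is counted from the complex of the two partners. For this step, the calculation finds a barrier in electronic energy above the complex of the two partners at B3LYP-D3(BJ)/def2-SVP in the gas phase that comes to 17.8 kcal/mol.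

What do the single points give for the same saddle point? The first of them yields a barrier in electronic energy above the complex of the two partners at M06-2X/def2-TZVP//B3LYP-D3(BJ)/def2-SVP in the gas phase that comes to 21.2 kcal/mol. A change of method and of basis set brings a barrier in electronic energy above the complex of the two partners at ωB97X-D/6-311+G(d,p)//B3LYP-D3(BJ)/def2-SVP in the gas phase that comes to 21.1 kcal/mol. With the basis set of that level exchanged, the computed value is a barrier in electronic energy above the complex of the two partners at ωB97X-D/def2-TZVP//B3LYP-D3(BJ)/def2-SVP in the gas phase that comes to 22.5 kcal/mol.

And what separates the two ends of the path, the complex and the five-membered ring? The geometry's own level supplies a reaction energy of -45.2 kcal/mol in electronic energy between the minima at the two ends of the path at B3LYP-D3(BJ)/def2-SVP in the gas phase. The single points supply, in the same sequence, a reaction energy of -44.9 kcal/mol in electronic energy between the minima at the two ends of the path at M06-2X/def2-TZVP//B3LYP-D3(BJ)/def2-SVP in the gas phase. Next comes a reaction energy of -46.5 kcal/mol in electronic energy between the minima at the two ends of the path at ωB97X-D/6-311+G(d,p)//B3LYP-D3(BJ)/def2-SVP in the gas phase. The last computed value is a reaction energy of -45.5 kcal/mol in electronic energy between the minima at the two ends of the path at ωB97X-D/def2-TZVP//B3LYP-D3(BJ)/def2-SVP in the gas phase.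

That leaves the second question, the distance of each single point from the barrier of the geometry's own level. Take the levels in the same sequence once more. For the first, in electronic energy in the gas phase, the change from B3LYP-D3(BJ)/def2-SVP to M06-2X/def2-TZVP//B3LYP-D3(BJ)/def2-SVP raises the barrier, counted from the complex of the two partners, by 3.4 kcal/mol. For the second, in electronic energy in the gas phase, the change from B3LYP-D3(BJ)/def2-SVP to ωB97X-D/6-311+G(d,p)//B3LYP-D3(BJ)/def2-SVP raises the barrier, counted from the complex of the two partners, by 3.2 kcal/mol. For the third, in electronic energy in the gas phase, the change from B3LYP-D3(BJ)/def2-SVP to ωB97X-D/def2-TZVP//B3LYP-D3(BJ)/def2-SVP raises the barrier, counted from the complex of the two partners, by 4.6 kcal/mol.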